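`COC(=O)[c:3]1[n:8][n:4][cH:9][n:10][n:1]1.C[C:5]#[CH:7]`

Student: I keep seeing several different barriers quoted for one saddle point, so what does "the barrier" of this step actually mean?

Tutor: Start with the bonds. C3-C5 and C9-C7 have to be made in this reaction: `COC(=O)[c:3]1[n:8][n:4][cH:9][n:10][n:1]1.C[C:5]#[CH:7]>>COC(=O)[C@@:3]12[N:8]=[N:4][C@@H:9]([N:10]=[N:1]1)[CH:7]=[C:5]2C`. C3 carries the ester group and C9 a hydrogen, and two nitrogens separate them along either path round the six-membered ring. C5 carries the methyl group and C7 a hydrogen. Two bonds form. In the ring, C3-N1, C3-N8, N10-C9 and N4-C9 each drop to a single bond, and N1-N10 and N8-N4 each rise to a double bond. C5-C7 goes from a triple to a double bond.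

As drawn, from left to right, this step is a Diels-Alder reaction of an azine with an alkyne.

So, how high is the climb to the saddle point? And what happens to that number when we change the kind of energy, or the level of theory, while the structures stay put?

What follows is electronic energy at ωB97M-V/def2-TZVP on geometries from B3LYP-D3(BJ)/def2-SVP in the gas phase, with each barrier counted from the separated molecules, wherever nothing else is named. On that convention, the calculation finds a 15.1 kcal/mol barrier at ωB97M-V/def2-TZVP//B3LYP-D3(BJ)/def2-SVP in the gas phase, in electronic energy, above the separated molecules.

Now go through the kinds of energy, one at a time. With zero-point energy included, the step has a 16.4 kcal/mol barrier at ωB97M-V/def2-TZVP//B3LYP-D3(BJ)/def2-SVP in the gas phase, in electronic energy with zero-point energy, above the separated molecules.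

The enthalpy of activation is the enthalpy difference between the saddle point and the separated molecules, where each enthalpy includes electronic, zero-point and thermal energy and the pressure-volume term. For this step, that quantity comes to a 15.5 kcal/mol barrier at ωB97M-V/def2-TZVP//B3LYP-D3(BJ)/def2-SVP in the gas phase, in enthalpy, above the separated molecules. At B3LYP-D3(BJ)/def2-SVP in the gas phase, enthalpy in place of electronic energy moves the barrier, counted from the separated molecules, by 0.4 kcal/mol: the two values count as about the same.

Free energy is the next kind, and the step has a 29.3 kcal/mol barrier at ωB97M-V/def2-TZVP//B3LYP-D3(BJ)/def2-SVP in the gas phase, in free energy (harmonic, 1 atm), above the separated molecules. The treatment of the low modes is a further choice, and here the computed value is a 29.1 kcal/mol barrier at ωB97M-V/def2-TZVP//B3LYP-D3(BJ)/def2-SVP in the gas phase, in free energy (low modes after Grimme, 1 atm), above the separated molecules. The standard state is another choice, which gives a 27.4 kcal/mol barrier at ωB97M-V/def2-TZVP//B3LYP-D3(BJ)/def2-SVP in the gas phase, in free energy (harmonic, 1 M), above the separated molecules. With both choices made, the step has a 27.2 kcal/mol barrier at ωB97M-V/def2-TZVP//B3LYP-D3(BJ)/def2-SVP in the gas phase, in free energy (low modes after Grimme, 1 M), above the separated molecules.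

Now return to electronic energy and keep the geometries. Level after level on the same structures (the saddle point and the minima on both sides, from B3LYP-D3(BJ)/def2-SVP), the barrier in electronic energy above the separated molecules in the gas phase reads 9.9 kcal/mol at B3LYP-D3(BJ)/def2-SVP, 13.0 kcal/mol at M06-2X/6-311+G(d,p), 17.0 kcal/mol at ωB97X-D/def2-TZVP and 15.1 kcal/mol at ωB97M-V/def2-TZVP. Take the shifts one at a time. Set against B3LYP-D3(BJ)/def2-SVP, M06-2X/6-311+G(d,p)//B3LYP-D3(BJ)/def2-SVP raises the barrier, counted from the separated molecules, by 3.1 kcal/mol; both barriers are in electronic energy in the gas phase. Next, set against B3LYP-D3(BJ)/def2-SVP, ωB97X-D/def2-TZVP//B3LYP-D3(BJ)/def2-SVP raises the barrier, counted from the separated molecules, by 7.1 kcal/mol; both barriers are in electronic energy in the gas phase.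

Where does the step lead? The computed step has a -33.2 kcal/mol reaction energy at B3LYP-D3(BJ)/def2-SVP in the gas phase, in electronic energy, between the minima at the two ends of the path. The calculation finds a -35.1 kcal/mol reaction energy at ωB97M-V/def2-TZVP//B3LYP-D3(BJ)/def2-SVP in the gas phase, in electronic energy, between the minima at the two ends of the path.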